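`Fc1ccc([C:4]#[N+:7][CH2-:5])cc1.c1coc(C[C:8]#[CH:3])n1`

C4-C3 and C5-C8 are the two bonds to make, and the drawing breaks none of the bonds between the reacting atoms: `Fc1ccc([C:4]#[N+:7][CH2-:5])cc1.c1coc(C[C:8]#[CH:3])n1>>Fc1ccc([C:4]2=[N:7][CH2:5][C:8](Cc3ncco3)=[CH:3]2)cc1`. The step drawn here, read from left to right, is a 1,3-dipolar cycloaddition of a nitrile ylide to an alkyne. The ylide is `[CH2-:5][N+:7]#[C:4]c1ccc(F)cc1`. Its reacting spine runs C4, N7, C5: C4 is triple-bonded to N7, N7 carries the formal plus charge, and C5 is a methylene end with the formal minus charge, singly bonded to N7. C4 also bears a phenyl ring with a fluorine para to it. The alkyne is `[CH:3]#[C:8]Cc1ncco1`, a terminal one. C3 carries the hydrogen of the alkyne, and C8 carries a methylene arm that leads to an oxazole ring, attached at the ring carbon between oxygen and nitrogen. Each new bond links one end of the ylide to one end of the alkyne: C4-C3 joins the aryl-bearing carbon to the terminal alkyne carbon, and C5-C8 joins the methylene end to the alkyne carbon with the arm. C3-C8 is a triple bond in the alkyne and a double bond in the product. The product, `Fc1ccc([C:4]2=[N:7][CH2:5][C:8](Cc3ncco3)=[CH:3]2)cc1`, carries no formal charges and holds a new five-membered ring of C4, C3, C8, C5 and N7, with a double bond between C4 and N7. In that ring C4 now bears the aryl group, C3 its hydrogen, C8 the oxazole arm and C5 two hydrogens. Both barriers are electronic energies in the gas phase, counted from the separated molecules, on geometries from B3LYP-D3(BJ)/def2-SVP. At B3LYP-D3(BJ)/def2-SVP this step's barrier is 4.5 kcal/mol, at B3LYP-D3(BJ)/def2-TZVP 6.7 kcal/mol: a move by +2.2 kcal/mol. The moves of 415 steps computed alike in its class have the median +1.6 kcal/mol; eight of ten moves range from +1.3 kcal/mol to +2.2 kcal/mol: this step lies at the upper edge of that span. The B3LYP-D3(BJ)/def2-TZVP barrier of a next step computed alike is estimated from its B3LYP-D3(BJ)/def2-SVP barrier by adding the class's median, and 0.6 kcal/mol is the allowance: no fewer than eight of ten counted steps lay within the allowance. Taken as it is, this step's barrier at B3LYP-D3(BJ)/def2-SVP misses the one at B3LYP-D3(BJ)/def2-TZVP by 2.2 kcal/mol; adding the median gives 6.1 kcal/mol and leaves 0.6 kcal/mol: within the allowance. The 415 steps counted include this step.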